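The molecule has a piperidine ring in the middle and a benzene ring at each end, each end ring joined to the middle through a single atom: `c1cc(ccc1Br)[O:7][CH:5]1[CH2:6][CH2:4][N:2]([S:1]c2ccccc2)[CH2:3][CH2:8]1`. At one end, sulfur S1 links the ring nitrogen N2 to a plain phenyl ring. At the other, oxygen O7 links ring carbon C5 to a benzene ring carrying bromine opposite the oxygen. A neural network potential named OrbMol v2 provided both energies and geometries. Now the moving part, which is the piperidine ring itself: C8-C3-N2-C4-C6-C5, closed by the bond C5-C8. What happens here is a piperidine ring leaving its chair. In the ring, C3 and C4 flank N2, C6 and C8 flank C5, and N2 and C5 face each other across the ring. The sulfur arm and the oxygen arm therefore sit at opposite ends of the motion, and both benzene rings hang outside the moving atoms.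

The drawing fixes the bonds and leaves the shape open, so I need some questions. Which way do the two arms point at the start? S1 on N2 is axial and O7 on C5 is axial in the starting chair. Is a chair like this one automatically the lower of the two? A chair with an axial group need not be the lower of the ring's two chairs. Where does the ring go from here? The ring starts as a chair and finishes as a twist-boat. How much pucker does the ring carry along the way? The total pucker of the ring goes from 0.55 Å in the chair to 0.55 Å at the top and to 0.76 Å in the twist-boat. And what does N2 do, holding S1, C3 and C4? The sum of the three bond angles at N2 goes from about 340° in the chair to 342° at the top and to about 345° in the twist-boat.

Then the energies: how tall is the climb, and how far down is the other side? Gas-phase electronic energy is meant, measured from the starting form. Leaving the chair, the ring climbs a 10.7 kcal/mol barrier. The path began from a single initial conformer. From the twist-boat, the ring faces a barrier of 4.8 kcal/mol for the way back. The potential was built to copy ωB97M-V with def2-TZVPD. Counted from the start, the final form is 5.9 kcal/mol higher. Does the ring go on to the second chair here? The opposite chair lies beyond this step and was left out.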